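The question is this: for the step `C[c:7]1[n:8][cH:4][cH:10][n:2][n:6]1.CS[CH:9]=[CH2:1]>>CS[C@H:9]1[C@H:10]2[CH:4]=[N:8][C@:7](C)([N:6]=[N:2]2)[CH2:1]1`, which bonds change between the labelled atoms, what stands at the reacting atoms, and what barrier does the calculation give?

In the azine `C[c:7]1[n:8][cH:4][cH:10][n:2][n:6]1`, a six-membered ring of three nitrogen and three carbon atoms, a methyl group sits on C7, which lies between N6 and N8, while C10 carries one hydrogen and lies between N2 and C4. In the alkene `[CH2:1]=[CH:9]SC`, a methylthio group and one hydrogen sit on C9, and C1 is a methylene end. As drawn, from left to right, this step is a Diels-Alder reaction of an azine with an alkene.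

The reacting atoms of the ring are C7 and C10, which stand across the ring from each other; those of the alkene are C1 and C9. Two bonds form. C7-C1 forms between the ring carbon with the methyl group and the methylene end. C10-C9 forms between the ring carbon with the hydrogen and the alkene carbon with the methylthio group. Along one side of the ring, C7-N6 drops to a single bond, N2-C10 drops to a single bond, and N6-N2 rises to a double bond. Along the other side, C7-N8 drops to a single bond, C4-C10 drops to a single bond, and N8-C4 rises to a double bond. In the alkene, C1-C9 drops to a single bond.

The product `CS[C@@H:9]1[CH2:1][C@:7]2(C)[N:8]=[CH:4][C@H:10]1[N:2]=[N:6]2` is new in its frame: C7 and C10 are bridgeheads linked by three two-atom bridges. C7 now bears the methyl group, N6, N8 and C1, and C10 bears its hydrogen, N2, C4 and C9.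

On geometries from B3LYP-D3(BJ)/def2-SVP throughout: electronic energies in the gas phase, with barriers from the separated molecules. This step's barrier is 21.4 kcal/mol at M06-2X/def2-TZVP and 21.3 kcal/mol at ωB97M-V/def2-TZVP: it moves by -0.1 kcal/mol. In its class, 221 steps computed alike, the same change comes to +0.3 kcal/mol in the median and to between -0.1 kcal/mol and +0.6 kcal/mol in eight of ten: this step lies at the lower edge of that span. Between M06-2X/def2-TZVP and ωB97M-V/def2-TZVP the class's median move is small, +0.3 kcal/mol: on a next step of this class computed alike it is the allowance that counts: 0.4 kcal/mol around the barrier at M06-2X/def2-TZVP with the median added, as in eight of ten or more of these steps. On this step itself 21.4 kcal/mol with the median added gives 21.7 kcal/mol, 0.4 kcal/mol from the 21.3 kcal/mol at ωB97M-V/def2-TZVP: within that allowance.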